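In `C[Si](C)(C)[C:5](C)=[N+:4]=[N-:1].Br[C:3]#[CH:6]>>C[Si](C)(C)[C@:5]1(C)[N:4]=[N:1][CH:6]=[C:3]1Br`, C5 carries a trimethylsilyl group and a methyl group beside the diazo nitrogens, C3 carries the bromine, and C6 carries its hydrogen. Two bonds form, C5-C3 and N1-C6, and a five-membered ring closes in the product. C5-N4 drops to a single bond, and C3-C6 drops from a triple to a double bond. The bromine stays on C3, which is now a ring atom bonded to C5.

The step drawn here, read from left to right, is a 1,3-dipolar cycloaddition of a diazo compound to an alkyne.

Where does the geometry come from? The saddle point and the minima on both sides were optimised at B3LYP-D3(BJ)/def2-SVP, in gas phase. At the saddle point the reacting atoms form a ring of five atoms.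

How high is the barrier of this step, and what is its reaction energy? Barriers are counted from the separated molecules; unless something else is named they are given in electronic energy, in the gas phase, at B3LYP-D3(BJ)/def2-SVP. The calculation arrives at a barrier in electronic energy above the separated molecules at B3LYP-D3(BJ)/def2-SVP in the gas phase that comes to 8.5 kcal/mol. For the step from end to end it has a reaction energy in electronic energy between the separate, relaxed molecules of the two sides at B3LYP-D3(BJ)/def2-SVP in the gas phase that comes to -63.8 kcal/mol.

How far do these numbers differ from level to level? Every further level is a single point on the geometries from that optimisation.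

What stands at B3LYP/6-31G(d)? Here the step has a barrier in electronic energy above the separated molecules at B3LYP/6-31G(d)//B3LYP-D3(BJ)/def2-SVP in the gas phase that comes to 17.6 kcal/mol. Its companion for the whole step is a reaction energy in electronic energy between the separate, relaxed molecules of the two sides at B3LYP/6-31G(d)//B3LYP-D3(BJ)/def2-SVP in the gas phase that comes to -56.8 kcal/mol. Going from B3LYP-D3(BJ)/def2-SVP to B3LYP/6-31G(d)//B3LYP-D3(BJ)/def2-SVP, in electronic energy in the gas phase, raises the barrier, counted from the separated molecules, by 9.2 kcal/mol.

What of B3LYP-D3(BJ)/def2-TZVP, which carries the name of the optimisation's level with another basis set? On those geometries the step shows a barrier in electronic energy above the separated molecules at B3LYP-D3(BJ)/def2-TZVP//B3LYP-D3(BJ)/def2-SVP in the gas phase that comes to 11.3 kcal/mol. Beside it stands a reaction energy in electronic energy between the separate, relaxed molecules of the two sides at B3LYP-D3(BJ)/def2-TZVP//B3LYP-D3(BJ)/def2-SVP in the gas phase that comes to -57.8 kcal/mol. Going from B3LYP-D3(BJ)/def2-SVP to B3LYP-D3(BJ)/def2-TZVP//B3LYP-D3(BJ)/def2-SVP, in electronic energy in the gas phase, raises the barrier, counted from the separated molecules, by 2.8 kcal/mol.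

Which values belong to PBE0-D3(BJ)/def2-SVP, on the basis set of the optimisation? On the same geometries the step comes out with a barrier in electronic energy above the separated molecules at PBE0-D3(BJ)/def2-SVP//B3LYP-D3(BJ)/def2-SVP in the gas phase that comes to 8.6 kcal/mol. The two ends of the step are separated by a reaction energy in electronic energy between the separate, relaxed molecules of the two sides at PBE0-D3(BJ)/def2-SVP//B3LYP-D3(BJ)/def2-SVP in the gas phase that comes to -72.5 kcal/mol. Going from B3LYP-D3(BJ)/def2-SVP to PBE0-D3(BJ)/def2-SVP//B3LYP-D3(BJ)/def2-SVP, in electronic energy in the gas phase, moves the barrier, counted from the separated molecules, by 0.1 kcal/mol, which counts as about the same.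

And ωB97X-D/def2-SVP, on that basis set too? For the saddle point the calculation has a barrier in electronic energy above the separated molecules at ωB97X-D/def2-SVP//B3LYP-D3(BJ)/def2-SVP in the gas phase that comes to 12.9 kcal/mol. The whole step stands at a reaction energy in electronic energy between the separate, relaxed molecules of the two sides at ωB97X-D/def2-SVP//B3LYP-D3(BJ)/def2-SVP in the gas phase that comes to -68.1 kcal/mol. Going from B3LYP-D3(BJ)/def2-SVP to ωB97X-D/def2-SVP//B3LYP-D3(BJ)/def2-SVP, in electronic energy in the gas phase, raises the barrier, counted from the separated molecules, by 4.5 kcal/mol.

One level remains: what does M06-2X/6-31G(d) assign to this step? The saddle point carries a barrier in electronic energy above the separated molecules at M06-2X/6-31G(d)//B3LYP-D3(BJ)/def2-SVP in the gas phase that comes to 11.5 kcal/mol. The product side lies at a reaction energy in electronic energy between the separate, relaxed molecules of the two sides at M06-2X/6-31G(d)//B3LYP-D3(BJ)/def2-SVP in the gas phase that comes to -68.4 kcal/mol. Going from B3LYP-D3(BJ)/def2-SVP to M06-2X/6-31G(d)//B3LYP-D3(BJ)/def2-SVP, in electronic energy in the gas phase, raises the barrier, counted from the separated molecules, by 3.0 kcal/mol.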